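How high is the barrier here? I turn to the drawing. `CO[C@H]1C(=O)[N:5]2[C@@H]1S(=O)(=O)CC(COC(C)=O)=[C:6]2[C:1]([N:2]([CH3:3])[CH3:4])=[O:7]` I read it slowly. A lactam ring shares the bond from N5 to its neighbouring ring carbon with a second ring that holds the sulfone. A methoxy group sits on the lactam ring. An acetoxymethyl arm sits on the alkene carbon beside C6. C6 carries C1, and C1 carries O7 and N2. N2 holds the methyl groups C3 and C4. The moving part is C1-N2. No bond forms or breaks: this is a rotation about the carbon-nitrogen bond of a tertiary amide. I need numbers for this turn, and I take them from a single source. Geometries and energies come from OrbMol v2, a neural network potential.

The forecaster reasoned that turning C1-N2 broke the donation of the N2 lone pair into the carbonyl at C1-O7, and pictured N2 going pyramidal at the saddle point as the bond stretched toward a single bond. Swapping C3 and C4 exchanged two identical methyl groups, so the forecaster took start and end as equivalent, with a single barrier between them. The estimate began from an ordinary dimethyl amide and then turned to C1, which sat on the fully substituted ring alkene carbon C6, between the lactam nitrogen N5 and the alkene carbon bearing the acetoxymethyl arm. That crowding, the forecaster thought, turned the amide plane well out of the alkene plane and left the alkene little cross-conjugation. The methyl group facing the ring suffered strain against the lactam carbonyl and the acetoxymethyl arm, and twisting relieved it, which the forecaster took to lower the barrier as in hindered aromatic amides; that precedent was mistaken, since ortho crowding in those amides raises the barrier to carbon-nitrogen rotation. N5 was a poor donor, its lone pair tied up in the strained lactam, and the sulfone pulled electrons away, so C1 became slightly more electrophilic and a little of the supposed lowering was offset. The forecaster settled on a barrier somewhat below that of the simple amide, with a clear stretch of the axis at the saddle point.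

Now I open the result. The zero is the starting form, the scale gas-phase electronic energy. I find a climb of 16.8 kcal/mol to the saddle point. Only one starting conformer was followed. The forecast of 14.5 kcal/mol for the barrier was 2.3 kcal/mol too low. I look at the two ends next. The end lies at 0.0 kcal/mol against the start, which counts as level. In the first minimum C3 stands on the side of O7, and in the second minimum C4 does. The potential learned to reproduce ωB97M-V/def2-TZVPD energies and forces. I want the motion in angles. The dihedral angle O7-C1-N2-C3 is about 10° in the first minimum, 63° at the transition state and about 180° in the second minimum. The torsion angle O7-C1-N2-C4 is about -175° in the first minimum, -60° at the transition state and about 10° in the second minimum. At the transition state C3 and C4 straddle the carbonyl plane and lean toward O7. I look to the ring side of C1. The departure from flat about C6-C1 goes from about 65° in the first minimum to about 30° at the transition state and to about 65° in the second minimum. The bond can also turn with the nitrogen pyramid inverted; that saddle point was not computed. I check the atoms around the moving bond. At the transition state the total of the bond angles around N2 comes to about 330°; it is 360° in the first minimum and 360° in the second minimum. In the first minimum C1-O7 is 1.22 Å, at the transition state 1.20 Å, in the second minimum 1.22 Å. A last reading remains. C1-N2 reads 1.43 Å at the transition state, against 1.36 Å in the first minimum and 1.36 Å in the second minimum. The forecast of 1.45 Å for the axis at the saddle point was 0.02 Å too long.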